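On seeing the two molecules, the forecaster thought of a three-atom unit adding across a triple bond, with the new ring expected to close through one transition state. The drawn structures set the frame. Partner A is `[O-:5][N+:6]#[C:8]c1ccc(F)cc1`, which bears O5, N6 and C8, and partner B is `C[C:3]#[C:2]C=O`, which bears C2 and C3. In the labelled reaction `Fc1ccc([C:8]#[N+:6][O-:5])cc1.C[C:3]#[C:2]C=O>>C[c:3]1[o:5][n:6][c:8](-c2ccc(F)cc2)[c:2]1C=O` the atoms O5, N6 and C8 stand in a row in partner A, and C8 bears the fluorophenyl ring. In partner B the triple bond joins C2, which bears the aldehyde group, and C3, which bears the methyl group. Two bonds form: C8-C2 is a new bond and O5-C3 is a new bond. No bond breaks. The product `C[c:3]1[o:5][n:6][c:8](-c2ccc(F)cc2)[c:2]1C=O` has a ring of five atoms that keeps the aldehyde group on C2 and the methyl group on C3.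

The forecaster reasoned that the triple bonds of both partners would only be downgraded to ring bonds of the heterocycle, so that the step should release a great deal of energy. From that release it expected the transition state to lie toward the reactant side, with both forming bonds still long. The forecaster argued that the aldehyde group would polarise the alkyne, and that C3 would be its electrophilic end. It reasoned that C8 would be the electrophilic terminus and O5 the nucleophilic terminus of the other partner, so that the two pairings should suit the orbital coefficients on both sides. The forecaster expected the carbon-carbon bond to be the more advanced of the two at the transition state, and it expected the carbon-oxygen bond to lag and to be the longer one. For the barrier, the forecaster assumed that an alkyne carrying an aldehyde group would react readily, and that the three-atom partner would need little distortion.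

The optimised saddle point has the reacting atoms in a ring of five atoms and shows a single imaginary frequency of 407i cm-1. Within that mode, C8-C2 makes up 58% of the stretching of the two forming bonds in the imaginary mode, and O5-C3 makes up 42% of the stretching of the two forming bonds in the imaginary mode. The geometry comes next, beginning with the carbon-carbon contact. The calculation finds C8-C2 measuring 2.31 Å at the transition state, against C8-C2 measuring 1.46 Å at the product end of the path. On this length, the blind forecast of 2.20 Å for C8-C2 at the transition state is 0.11 Å shorter than the calculated value and counts as a hit. The carbon-oxygen contact is the other one to ask about. The same structure has O5-C3 measuring 2.16 Å, and the path ends with O5-C3 measuring 1.33 Å at the product end of the path. The blind forecast of 2.40 Å for O5-C3 at the transition state is 0.24 Å longer than the calculated value. The guess that the carbon-oxygen bond would be the longer of the two does not hold.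

How far have the two bonds come at this point? A convention is needed here: by bond order is meant the Wiberg bond order in the IAO basis, by charge the IAO charge, at B3LYP-D3(BJ)/def2-SVP. In these terms the bond order of C8-C2 at the transition state, 0.22, and that of O5-C3, 0.24, are about the same. Counted as progress, C8-C2 has made 19% of its change in bond order at the transition state, and O5-C3 has made 20% of its change in bond order. The bonds that are already present in the partners respond as well: the computed values include a C2-C3 bond order of 2.43 and a C8-N6 bond order of 2.12. The analysis of all the changing bonds yields a synchronicity of 0.97 at the transition state, and along the path the bonds change in one stage. As to where the saddle point lies along the path, the blind forecast that the transition state would be early holds: the transition state is early.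

The energies remain. For them, what follows is electronic energy at ωB97M-V/def2-TZVP on geometries from B3LYP-D3(BJ)/def2-SVP in the gas phase wherever nothing else is named, with each barrier counted from the separated molecules. The cost of bending each partner into its shape at the saddle point can be taken apart: the electronic distortion energy of partner B at B3LYP-D3(BJ)/def2-SVP in the gas phase, 8.5 kcal/mol, is smaller than that of partner A, 17.1 kcal/mol. At this level, the three-atom partner needs more distortion than the forecaster assumed. Against this cost stands an electronic interaction energy of -18.3 kcal/mol between the two distorted partners at the transition state at B3LYP-D3(BJ)/def2-SVP in the gas phase. The overall step comes out with a -88.4 kcal/mol reaction energy in electronic energy between the separate, relaxed molecules of the two sides at ωB97M-V/def2-TZVP//B3LYP-D3(BJ)/def2-SVP in the gas phase. The height of the saddle point depends on the method chosen for the energy; one of the methods yields a barrier of 10.1 kcal/mol in electronic energy above the separated molecules at B3LYP-D3(BJ)/def2-TZVP//B3LYP-D3(BJ)/def2-SVP in the gas phase. The reference method returns a barrier of 10.9 kcal/mol in electronic energy above the separated molecules at ωB97M-V/def2-TZVP//B3LYP-D3(BJ)/def2-SVP in the gas phase. Set beside that value, the blind forecast of 12.0 kcal/mol for the barrier in electronic energy above the separated molecules at ωB97M-V/def2-TZVP//B3LYP-D3(BJ)/def2-SVP in the gas phase lies 1.1 kcal/mol over the calculated value and counts as a hit.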